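In `C=[C:2]([N:6]=[C:4](C)C)[OH:1]>>C=[C:2]=[N:6][C:4](C)(C)[OH:1]`, the bond you have to make is C4-O1 and the bond you have to break is C2-O1. Its class: steps of two public data sets, computed anew, in which bonds between the same elements form, break and change their order in the same pattern.

Let us read the structures. What is the reactant? Take it from the left: a methylene end, double-bonded to C2. C2 carries three things: that methylene carbon, the hydroxyl oxygen O1 and the nitrogen N6. N6 is double-bonded to C4, and C4 bears two methyl groups. You are looking at an enol and an imine joined through N6, in one open chain.

Where does the oxygen go? O1 stands on C2 in the reactant and on C4 in the product: this is a shift of a hydroxyl group from one carbon to another, across N6. The hydrogen on O1 stays on O1 on both sides of the arrow. Which atoms take part? O1, C2, N6 and C4. At the saddle point these reacting atoms form a ring of four atoms.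

And the two bonds to nitrogen? C4-N6 drops to a single bond, and C2-N6 rises to a double bond.

What is new in the product? C2 now has two double bonds, one to the methylene carbon and one to N6, and that unit is a ketenimine. C4 now carries the hydroxyl group beside its two methyl groups and its single bond to N6. The methylene end and both methyl groups take no part in the bond changes.

Gas phase, electronic energies, barriers from the minimum at the reactant end of the path; the geometries come from B3LYP-D3(BJ)/def2-SVP. The barrier of this step: 59.5 kcal/mol at M06-2X/def2-TZVP; 56.3 kcal/mol at ωB97M-V/def2-TZVP; the move, -3.2 kcal/mol. Among the 72 steps of its class computed alike the median move is -3.7 kcal/mol; between -4.5 kcal/mol and -2.5 kcal/mol lie eight of ten: this step lies inside that span. The barrier at M06-2X/def2-TZVP with the class's median added came within 1.2 kcal/mol of the barrier at ωB97M-V/def2-TZVP in eight of ten or more of these steps: allow for as much on a next step of the class. This step's own sum, 55.8 kcal/mol, misses its barrier at ωB97M-V/def2-TZVP by 0.5 kcal/mol: within the allowance; with nothing added the two barriers lie 3.2 kcal/mol apart; this step is one of the 72 steps counted.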